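The acetoxymethyl member: `CC[C@H:4](COC(C)=O)[C:6](=O)[N:9]=[N+:1]=[N-:5]>>CC[C@H:4](COC(C)=O)[N:9]=[C:6]=O.[N:1]#[N:5]`. The cyclobutyl member: `CC[C@@H:4](C1CCC1)[C:6](=O)[N:9]=[N+:1]=[N-:5]>>CC[C@@H:4](C1CCC1)[N:9]=[C:6]=O.[N:1]#[N:5]`. As drawn, from left to right, either reaction is a Curtius rearrangement.

One group is swapped between the two substrates: C4 carries an acetoxymethyl group in the acetoxymethyl member and a cyclobutyl group in the cyclobutyl member. The acetoxymethyl group is a methylene joined through oxygen to an acetyl group. The cyclobutyl group is a saturated ring of four carbons, attached through one of them. Each substrate is an acyl azide: C6 is a carbonyl carbon, bonded on one side to C4 and on the other to the azide chain N9, N1, N5. C4 also bears an ethyl group and a hydrogen. The bond changes are the same in both members. C4-C6 breaks and C4-N9 forms. N9-N1 breaks, C6-N9 rises to a double bond, and N1-N5 rises to a triple bond. The swapped group stands directly on C4, a reacting atom, and none of its own bonds is among those that change. Each member gives two products: dinitrogen, made up of N1 and N5, and an isocyanate, in which C4 is bonded to N9 and C6 keeps its oxygen.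

At 1.0 kcal/mol or less a gap counts as too close to call; both kinds of energy rest on the geometries computed at B3LYP-D3(BJ)/def2-SVP, and the harmonic frequencies are computed there too; a barrier means, for both members, the height above the reactant at its lowest located minimum; the numbers compared are barriers at B3LYP-D3(BJ)/def2-SVP in the gas phase; to get the zero-point-corrected energy, the harmonic vibrations' zero-point energy is added to the electronic energy. The barriers in electronic energy are 35.2 kcal/mol for the acetoxymethyl member and 33.5 kcal/mol for the cyclobutyl member: the two lie 1.7 kcal/mol apart, and the cyclobutyl member has the lower barrier. In the zero-point-corrected energy, the acetoxymethyl member has a barrier of 32.1 kcal/mol and the cyclobutyl member one of 30.6 kcal/mol; between the two lies a gap of 1.5 kcal/mol, the cyclobutyl member being the lower. Between electronic energy and the zero-point-corrected energy the two barriers move by -3.1 kcal/mol (the acetoxymethyl member) and -2.9 kcal/mol (the cyclobutyl member); the gap between the two, counted as the cyclobutyl member's barrier less the acetoxymethyl member's, changes from -1.7 kcal/mol to -1.5 kcal/mol, by 0.2 kcal/mol. Taking the counted pairs of the class together, 297 pairs of 203 reactions, a barrier's move has a median size of 3.0 kcal/mol, a gap's move one of 0.1 kcal/mol, and eight of ten gaps move by no more than 0.2 kcal/mol; of the 146 pairs whose gap is called in electronic energy, the order in the zero-point-corrected energy is the same in 141, the reverse in none and too close to call in 5; this pair is one of those counted. If a further pair of this class is in question, the gap in the zero-point-corrected energy is estimated as the gap in electronic energy, plus or minus 0.2 kcal/mol in eight cases of ten; against a gap's 0.1 kcal/mol, a barrier's own median move is 3.0 kcal/mol: twice as much or more; the 0.2 kcal/mol comes from the spread of the gaps' moves and says nothing of the error of the harmonic treatment. This pair's own move of the gap, 0.2 kcal/mol, lies within the 0.2 kcal/mol that covers eight cases of ten; the cyclobutyl member has the lower barrier in electronic energy and in the zero-point-corrected energy alike: the order holds.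

How often such an estimate holds was counted on some computed cases of the class; for further cases it may hold less often.

B3LYP-D3(BJ)/def2-SVP puts the electronic barriers too high: on the same geometries ωB97M-V/def2-TZVP gives 27.2 kcal/mol for the acetoxymethyl member and 25.8 kcal/mol for the cyclobutyl member.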